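The forecaster had before it the two drawn structures, the list of bonds that change, the level of theory and the medium, and none of the computed energies, lengths or bond orders. The reactant is `C/[C:4](=[N:2]\O[CH:6]=[CH2:5])[NH2:1]` and the product is `[H]/[N:1]=[C:4](\C)[N:2]1O[CH:6]1[CH3:5]`. Reading the two side by side, H1 leaves N1 and arrives on the terminal vinyl carbon C5. N2 becomes bonded to C6, the vinyl carbon that carries the oxygen. N2, that oxygen and C6 are then joined in a three-membered ring in the product. C4, which bears the methyl group, is drawn with its double bond to N2 in the reactant and to N1 in the product, and the vinyl double bond is drawn single in the product.

From these structures the forecaster reasoned toward a barrier, two lengths and a position along the path. It reasoned that a small ring holding a weak nitrogen-oxygen bond would be costly to build. The forecaster argued that giving up an amine hydrogen and a carbon-carbon double bond for one bond to hydrogen and one small-ring bond should cost energy. The forecaster judged the passing of hydrogen from nitrogen to carbon to be costly in itself, and it thought the cyclic array of reacting atoms would add geometric demands. A barrier out of thermal reach at ordinary temperatures was therefore expected. The forecaster inferred that the transition state should lie late. The hydrogen was expected to stand already close to C5, stretched somewhat beyond its final distance. The ring-closing contact was expected to be on its way but still long compared with the final ring bond.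

The discussion now turns to the optimised saddle point, where the reacting atoms form a ring of six and the vibrational analysis has a single imaginary frequency of 453i cm-1. The hydrogen is taken up at its receiving end, where the saddle-point geometry shows C5-H1 measuring 1.83 Å at the transition state, to be set beside C5-H1 measuring 1.10 Å at the product end of the path. On this distance, the blind forecast of 1.40 Å for C5-H1 at the transition state was 0.43 Å too short. At the donor end the calculation finds N1-H1 measuring 1.11 Å, against N1-H1 measuring 1.02 Å at the reactant end of the path. The ring closure is the other geometric question. Here the structure has C6-N2 measuring 1.58 Å at the transition state, and the closed ring has C6-N2 measuring 1.42 Å at the product end of the path. The blind forecast of 1.90 Å for C6-N2 at the transition state was 0.32 Å too long.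

How these lengths translate into bonding calls for a convention: the charges are IAO charges and the bond orders are of Wiberg's kind, in the IAO basis. For the ring closure, C6-N2 has covered 70% of the way to its product bond order at the transition state. For the two bonds to the hydrogen, C5-H1 has covered 21% of the way to its product bond order, and N1-H1 has covered 23% of the way to its product bond order. The sequence is stated directly by the path analysis: along the path C5-H1 lags behind C6-N2, while along the path N1-H1 and C5-H1 change together. The motion at the saddle point itself is of another make-up, in that C5-H1 makes up 82% of the stretching of the three forming and breaking bonds in the imaginary mode. The charge on the receiving carbon goes with this: the analysis assigns a charge of -0.39 e on C5 at the reactant end of the path and a charge of -0.54 e on C5 at the transition state. As an overall gauge, on average the three forming and breaking bonds stand at 38% of their change in bond order, and the same analysis yields a synchronicity of 0.59 at the transition state. Regarding the place of the saddle point along the path, the blind forecast that the transition state would be late does not hold: this is an early transition state.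

There remains the energy, and for it the convention must be fixed: barriers are counted from the minimum at the reactant end of the path; unless something else is named they are given in electronic energy, in the gas phase, at B3LYP-D3(BJ)/def2-SVP. The two end points are separated by a reaction energy of 15.2 kcal/mol in electronic energy between the minima at the two ends of the path at B3LYP-D3(BJ)/def2-SVP in the gas phase. The climb to the saddle point comes out as a barrier of 58.9 kcal/mol in electronic energy above the minimum at the reactant end of the path at B3LYP-D3(BJ)/def2-SVP in the gas phase. For this quantity, the blind forecast of 52.0 kcal/mol for the barrier in electronic energy above the minimum at the reactant end of the path at B3LYP-D3(BJ)/def2-SVP in the gas phase was 6.9 kcal/mol too low.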